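Exam question: how do the bonds of this four-membered ring ketone change as its ring opens, where on the path does the transition state lie, and how high is the barrier?

The answer starts at the reactant end of the path, with the ring still closed. The step as drawn is `CO[C@H:6]1[C:3](=O)[CH:7]=[C:9]1Cc1ccccc1>>CO/[CH:6]=[C:9](/Cc1ccccc1)[CH:7]=[C:3]=O`. The left side has a ring of four atoms. Going round it, one meets C3, C6, C9 and C7. C3 is the carbonyl carbon. C6 carries the methoxy group and one hydrogen. C7 carries one hydrogen and is double-bonded to C9, and C9 carries the benzyl group.

The right side has no such ring. It is an open chain in which C3 sits between the oxygen and C7, with a double bond to each. C6 still carries the methoxy group, and C9 still carries the benzyl group.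

Comparing the two sides gives the changes. One bond breaks: C3-C6. C3-C7 rises to a double bond. C9-C6 rises to a double bond. C7-C9 drops to a single bond.

The step drawn here, read from left to right, is an electrocyclic ring opening of a cyclobutenone to a vinylketene.

That leaves several open points. How far does C3-C6 stretch along the way? Where on the path does the transition state lie? How high is the barrier? What is the reaction energy?

The numbers need two conventions. Unless something else is named, an energy here is an electronic energy at B3LYP-D3(BJ)/def2-SVP in the gas phase, and a barrier is counted from the minimum at the reactant end of the path. Also, by bond order is meant the Wiberg bond order in the IAO basis.

The bond to follow is the breaking ring bond. On the climb, its length and bond order are what to read: 23% into the stretch of the path in which the bonds change, the electronic energy at B3LYP-D3(BJ)/def2-SVP in the gas phase stands at 23.5 kcal/mol above the minimum at the reactant end of the path; C3-C6 is 1.84 Å long (bond order 0.72).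

Where on the path does C3-C6 pass the midpoint of its change? C3-C6 reaches half of its change at 48% of the stretch of the path in which the bonds change.

The next thing to locate is the saddle point. The transition state lies at 54% of that stretch. Judged by how far the bond changes have come, the transition state is central.

At the saddle point itself, the ring bond between the carbonyl carbon and the methoxy-bearing carbon is again the place to look: 54% into the stretch of the path in which the bonds change, the electronic energy at B3LYP-D3(BJ)/def2-SVP in the gas phase stands at 33.2 kcal/mol above the minimum at the reactant end of the path; C3-C6 is 2.12 Å long (bond order 0.40).

The step has a 33.2 kcal/mol barrier in electronic energy above the minimum at the reactant end of the path at B3LYP-D3(BJ)/def2-SVP in the gas phase. Beside it stands a 36.3 kcal/mol barrier in electronic energy above the minimum at the reactant end of the path at ωB97M-V/def2-TZVP//B3LYP-D3(BJ)/def2-SVP in the gas phase.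

How many stages does the path have? The path has a single stage.

Beyond the saddle point, the same two atoms are the ones to look at: 99% into the stretch of the path in which the bonds change, the electronic energy at B3LYP-D3(BJ)/def2-SVP in the gas phase stands at 20.0 kcal/mol above the minimum at the reactant end of the path; C3-C6 is 2.51 Å long (bond order 0.10).

The point at 99% of that stretch is not the path's end: its energy stands 29.0 kcal/mol above the minimum at the product end of the path. The step has a -9.0 kcal/mol reaction energy in electronic energy between the minima at the two ends of the path at B3LYP-D3(BJ)/def2-SVP in the gas phase.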